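What did the forecaster think first on seeing this step, `C1C[N+:4]([O-:7])=[CH:2]C1.CC(C)OC[C:6]#[CH:9]>>CC(C)OC[C:6]1=[CH:9][O:7][N:4]2CCC[C@H:2]21`? The forecaster thought the triple bond would lack electronic activation. It thought the isopropoxymethyl group on C6 would act as a weak donor through its saturated carbon.

The step drawn here, read from left to right, is a 1,3-dipolar cycloaddition of a nitrone to an alkyne.

Partner A is `[O-:7][N+:4]1=[CH:2]CCC1`, which bears C2, N4 and O7, and partner B is `[CH:9]#[C:6]COC(C)C`, which bears C6 and C9.

Read the drawing with me. You see a five-membered ring holding N4 and C2, and a chain ending in C6 and the terminal C9. Two bonds form, C2-C6 and O7-C9, and a new ring of five atoms closes on N4 and C2. C2-N4 drops to a single bond, and C6-C9 goes from triple to double.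

How high should the climb be? The forecaster reasoned that pairing C2 with the substituted carbon C6 would be the electronically less preferred arrangement. It reasoned that this pairing would raise the barrier somewhat.

And the two new bonds? The forecaster expected C2-C6 to be further along at the transition state, with O7-C9 trailing it. It reasoned that C2 would be the more polarizable end and would give the stronger overlap.

What should the transition state look like as a whole? The forecaster expected a strongly exothermic step, since a dipole and a pi bond would give way to two new single bonds. It concluded that the transition state should lie on the reactant side and be early, with both forming bonds still long.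

Now you can turn to the calculation. The setting, unless another is named: enthalpy, ωB97M-V/def2-TZVP//B3LYP-D3(BJ)/def2-SVP, the gas phase, with a barrier measured from the separated molecules. The saddle point carries a single imaginary frequency of 418i cm-1, which marks it as a true transition state for you.

Begin with what it costs to reshape the two partners. Here the 13.3 kcal/mol of electronic energy to distort partner A, the 11.5 kcal/mol of electronic energy to distort partner B and the electronic interaction energy of -19.0 kcal/mol between them add up to the barrier of 5.8 kcal/mol in electronic energy above the separated molecules at B3LYP-D3(BJ)/def2-SVP in the gas phase. Compare the two partners directly: the electronic distortion energy of partner B at B3LYP-D3(BJ)/def2-SVP in the gas phase, 11.5 kcal/mol, is smaller than that of partner A, 13.3 kcal/mol. For the climb in the setting you were given, the calculation arrives at a barrier of 12.1 kcal/mol at ωB97M-V/def2-TZVP//B3LYP-D3(BJ)/def2-SVP in the gas phase, in enthalpy, above the separated molecules. The blind forecast of 16.0 kcal/mol for the barrier in enthalpy above the separated molecules at ωB97M-V/def2-TZVP//B3LYP-D3(BJ)/def2-SVP in the gas phase proved 3.9 kcal/mol too high.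

What does the whole step deliver? The computed figure is a -48.6 kcal/mol reaction energy at ωB97M-V/def2-TZVP//B3LYP-D3(BJ)/def2-SVP in the gas phase, in enthalpy, between the separate, relaxed molecules of the two sides.

Which orbital pair stands closer? The gap from the HOMO of partner A to the LUMO of partner B at B3LYP-D3(BJ)/def2-SVP, 6.4 eV, is smaller than the gap from the HOMO of partner B to the LUMO of partner A at B3LYP-D3(BJ)/def2-SVP, 6.8 eV.

Next, you need a convention for what follows: bond orders are Wiberg bond orders in the IAO basis and charges are IAO charges, at B3LYP-D3(BJ)/def2-SVP. Does charge pass between the partners? Yes: partner A has given up 0.07 e of charge at the transition state, and partner B has taken up 0.07 e of charge at the transition state.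

Now look at the new bonds in the optimised structure, which has C2-C6 measuring 2.22 Å at the transition state. The forecast of 2.20 Å for C2-C6 proved 0.02 Å too short, which counts as a hit. On the oxygen side, the same structure has O7-C9 measuring 2.05 Å. The forecast of 2.32 Å for O7-C9 proved 0.27 Å too long. Where do these two bonds end up? The path closes with C2-C6 measuring 1.51 Å at the product end of the path and O7-C9 measuring 1.35 Å.

How far have they come by bond order? At the saddle point you read a C2-C6 bond order of 0.33 at the transition state and an O7-C9 bond order of 0.35. The bonds of the old framework stand, in the same structure, at a C2-N4 bond order of 1.36, a C6-C9 bond order of 2.47 and an O7-N4 bond order of 1.23. As a share of the whole change, C2-C6 stands at 33% of its change in bond order, and O7-C9 stands at 31% of its change in bond order. The two forming bonds have made 32% of their change in bond order on average. At the transition state, C2-C6 and O7-C9 are about equally far along, with a synchronicity of 0.97 at the transition state.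

So what of the look of the transition state? The blind forecast that the transition state would be early holds: the transition state is early.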